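Let us put both molecules on the board and read what is drawn. The first is `C/[N+:7]([CH2-:3])=[CH:4]/C#N`. Its nitrogen N7 carries a formal positive charge and a methyl group, and it sits between two carbons: C3, a methylene end drawn with a formal negative charge, and C4, which bears one hydrogen and the cyano group. The second is `C/[CH:5]=[CH:8]/[N+](=O)[O-]`. Here C5 bears a methyl group, C8 bears the nitro group, and the two carbons are drawn with a double bond between them.

The product is `C[N:7]1[CH2:3][C@@H:8]([N+](=O)[O-])[C@H:5](C)[C@H:4]1C#N`, and its ring has five members as drawn. Going round it we read which contacts have to be made. C4-C5 forms, which joins the carbon with the cyano group to the carbon with the methyl group. C3-C8 forms, which joins the methylene end to the carbon with the nitro group. C5-C8 drops to a single bond, and so does C4-N7. The formal charges on N7 and C3 are gone in the product, and the calculation has the exo shape for the transition state.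

So what do we want to know? How high is the climb? Where on the path does the transition state lie? Do the bonds change in a single sweep, or is there a pause on the way? And how long are the two new contacts at either end of the stretch that matters?

We need our conventions on the board once. For the energies, the level is B3LYP-D3(BJ)/def2-SVP in the gas phase and the energies are given in electronic energy, unless something else is named; a barrier is counted from the complex of the two partners. For the bonds, by bond order is meant the Wiberg bond order in the IAO basis, by charge the IAO charge.

Now we walk from the reactant end, and we look at the two carbon-carbon contacts between the partners. In the calculation, 1% into the stretch of the path in which the bonds change, the electronic energy at B3LYP-D3(BJ)/def2-SVP in the gas phase stands at 7.9 kcal/mol above the complex of the two partners; C4-C5 is 2.88 Å long (bond order 0.06), C3-C8 is 2.93 Å long (0.04).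

Next we ask for the top of the profile. The computed path shows a barrier of 11.2 kcal/mol in electronic energy above the complex of the two partners at B3LYP-D3(BJ)/def2-SVP in the gas phase. A single-point energy on the same geometry yields a barrier of 11.1 kcal/mol in electronic energy above the complex of the two partners at ωB97M-V/def2-TZVP//B3LYP-D3(BJ)/def2-SVP in the gas phase.

Where is that summit along our stretch? According to the calculation, the transition state lies at 39% of the stretch of the path in which the bonds change. In terms of bond progress, judged by how far the bond changes have come, the transition state is early.

Then the question of the pause. On this the computed path is plain: along the path the bonds change in one stage. For each new bond we can mark its own midpoint. For the contact at the cyano-bearing carbon, C4-C5 is half changed at 52% of the stretch of the path in which the bonds change. For the contact at the methylene end, C3-C8 is half changed at 61% of that stretch.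

What remains is the product side. We look again at the same two contacts and at the energy, now beyond both midpoints, where 76% into the stretch of the path in which the bonds change, the electronic energy at B3LYP-D3(BJ)/def2-SVP in the gas phase stands at 9.9 kcal/mol below the complex of the two partners; C4-C5 is 1.82 Å long (bond order 0.81), C3-C8 is 1.98 Å long (0.71).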